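An amide that falls apart through a ring of four atoms: the forecaster expected that to cost a great deal. I want to see how it got there, so I lay the structures out for myself.

The reactant is `C=[CH:3][C@@H:4](N)[C:8](=O)[NH2:1]`. C4 carries an amino group, the vinyl carbon C3 and the carbonyl carbon C8. C8 carries the amide nitrogen N1. The products are `N[CH:4]=[C:8]=O` and `C=[CH:3][NH2:1]`. I compare the pictures. N1-C3 forms. C4-C3 breaks. C8-N1 breaks. C4-C8 rises to a double bond. The four reacting atoms, N1, C8, C4 and C3, make a ring of four at the saddle point. One molecule on one side, two on the other.

Now the forecaster's reasoning. The forecaster argued that the lone pair on N1 is shared with the carbonyl group and that C8-N1 should therefore be costly to cleave. It reasoned that a four-membered ring would force the nitrogen to bridge two carbons held apart by C4. The forecaster judged that C4-C3 would have no special weakness, since the neighbouring alkene was thought to give cleavage at C3 no help. The forecaster held that the two products would be much less stable than the reactant. From that it inferred that the transition state should look like the products. So it expected C8-N1 to be stretched a long distance and N1-C3 to be only slightly longer than that. The amino group on C4 was thought to help the developing product a little, and the forecaster judged that this help would not change the outcome. It guessed a high barrier and a late transition state.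

I turn to the geometry of the saddle point. The calculation gives 1.77 Å for N1-C3 and 2.04 Å for C4-C3 and 1.52 Å for C8-N1 at the transition state.

I also want to know how far each bond has changed. A word on the measures: charges are IAO charges and bond orders are Wiberg bond orders in the IAO basis, at B3LYP-D3(BJ)/def2-SVP on the data set's geometries. The calculation gives a bond order of 0.59 for N1-C3 at the transition state, a bond order of 0.45 for C4-C3 and a bond order of 0.82 for C8-N1. For the fourth bond of the ring it gives a bond order of 1.15 for C4-C8. On the two breaking bonds side by side: the bond order of C4-C3 at the transition state, 0.45, is smaller than that of C8-N1, 0.82. On the share of change: N1-C3 has made 51% of its change in bond order at the transition state, and C4-C3 has made 55% of its change in bond order. The amide bond is next: C8-N1 has made 31% of its change in bond order. On the comparison of these shares: at the transition state, C4-C3 is further along than C8-N1, and at the transition state, N1-C3 is further along than C8-N1. As an average, the three forming and breaking bonds have made 46% of their change in bond order on average at the transition state. The calculation also gives a synchronicity of 0.84 at the transition state.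

Where does the charge sit in the ring? The calculation puts -0.37 e on N1 at the transition state and 0.42 e on C8. On the two remaining carbons it puts -0.18 e on C4 and 0.01 e on C3.

Now I need energies. The convention comes in here: what follows is electronic energy at B3LYP-D3/TZVP in the gas phase wherever nothing else is named, with each barrier counted from the reactant as the data set optimised it on its own. The energies are the RGD1 data set's own, at B3LYP-D3/TZVP; the set assigned the saddle point to this reaction with a trained classifier and reports no path followed from it at a DFT level; bond orders and charges are ours, at B3LYP-D3(BJ)/def2-SVP on the data set's geometries. How high is the saddle point? The calculation gives a 95.4 kcal/mol barrier in electronic energy at B3LYP-D3/TZVP in the gas phase (above the reactant as the data set optimised it on its own). How do the two sides compare? The calculation gives a reaction energy of 46.3 kcal/mol in electronic energy at B3LYP-D3/TZVP in the gas phase (between the molecules of the two sides, each as the data set optimised it on its own). For the back reaction it gives a reverse barrier of 49.1 kcal/mol in electronic energy at B3LYP-D3/TZVP in the gas phase (above the separate products, each as the data set optimised it on its own).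

I go through the guesses one at a time. On the barrier: the blind forecast of 68.0 kcal/mol for the barrier in electronic energy at B3LYP-D3/TZVP in the gas phase (above the reactant as the data set optimised it on its own) came out 27.4 kcal/mol too low. On the forming bond: the blind forecast of 2.05 Å for N1-C3 at the transition state came out 0.28 Å too long. On the amide bond: the forecast of 1.95 Å for C8-N1 came out 0.43 Å too long. On the position of the saddle point: the blind forecast that the transition state would be late does not hold: the transition state is central.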